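Student: When somebody quotes "the barrier" of this cycloaddition, which number is meant?

Tutor: Look at the drawn structures before any number. In `Cl[C:4]#[N+:6][O-:9]` the carbon C4 bears a chlorine and is triply bonded to N6, which carries the formally negative O9. In `CS[CH:5]=[CH2:3]` a methylthio group sits on C5, and C3 is an unsubstituted methylene end. In the product `CS[C@H:5]1[O:9][N:6]=[C:4](Cl)[CH2:3]1` two new bonds close a ring of five atoms: C4-C3 forms and O9-C5 forms. The C3-C5 bond drops to a single bond, and the C4-N6 triple bond drops to a double bond.

What would one say from the structures alone? The forecaster reasoned that the chlorine would pull down the empty orbitals of the dipole and that the methylthio group would push up the filled orbital of the alkene. It expected this pairing to take something off the usual barrier of additions of this sort. For the reaction energy the forecaster reasoned that two pi bonds would be traded for two sigma bonds, and it thought that the two substituents would change the outcome hardly at all.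

Now a convention is needed: the level is ωB97M-V/def2-TZVP//B3LYP-D3(BJ)/def2-SVP in the gas phase and the energies are given in electronic energy, unless something else is named; a barrier is counted from the separated molecules. With it, the saddle point stands at a barrier of 6.5 kcal/mol in electronic energy above the separated molecules at ωB97M-V/def2-TZVP//B3LYP-D3(BJ)/def2-SVP in the gas phase. On the height of the climb, the blind forecast of 11.0 kcal/mol for the barrier in electronic energy above the separated molecules at ωB97M-V/def2-TZVP//B3LYP-D3(BJ)/def2-SVP in the gas phase came out 4.5 kcal/mol too high. The whole step comes with a -62.1 kcal/mol reaction energy in electronic energy between the separate, relaxed molecules of the two sides at ωB97M-V/def2-TZVP//B3LYP-D3(BJ)/def2-SVP in the gas phase. The blind forecast of -45.0 kcal/mol for the reaction energy in electronic energy between the separate, relaxed molecules of the two sides at ωB97M-V/def2-TZVP//B3LYP-D3(BJ)/def2-SVP in the gas phase came out 17.1 kcal/mol too high.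

Next, walk through the kinds of energy. With vibrations at absolute zero, going from electronic energy to electronic energy with zero-point energy at B3LYP-D3(BJ)/def2-SVP in the gas phase moves the barrier, counted from the separated molecules, by 1.0 kcal/mol, which counts as about the same. One rung on, going from electronic energy to enthalpy at B3LYP-D3(BJ)/def2-SVP in the gas phase moves the barrier, counted from the separated molecules, by 0.0 kcal/mol, which counts as about the same. The free energy is the next rung, and the calculation finds a barrier of 20.7 kcal/mol in free energy (harmonic, 1 atm) above the separated molecules at ωB97M-V/def2-TZVP//B3LYP-D3(BJ)/def2-SVP in the gas phase. Treating the low modes differently leaves a barrier of 19.7 kcal/mol in free energy (low modes after Grimme, 1 atm) above the separated molecules at ωB97M-V/def2-TZVP//B3LYP-D3(BJ)/def2-SVP in the gas phase. The standard state of a free energy for dissolved species is a fixed concentration of one mole per litre for each of them, in place of a fixed gas pressure. Quoted that way, the same saddle point has a barrier of 18.8 kcal/mol in free energy (harmonic, 1 M) above the separated molecules at ωB97M-V/def2-TZVP//B3LYP-D3(BJ)/def2-SVP in the gas phase.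

Finally, from where does one count? The two partners form a complex on their way to the saddle point, and from that zero the climb is a barrier of 11.7 kcal/mol in electronic energy above the complex of the two partners at ωB97M-V/def2-TZVP//B3LYP-D3(BJ)/def2-SVP in the gas phase.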